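`CO/[CH:9]=[CH:5]/[CH:2]=[CH2:8].CC(=O)OC[CH:7]=[O:1]`

The bonds C9-C7 and C8-O1 have to be made in the step `CO/[CH:9]=[CH:5]/[CH:2]=[CH2:8].CC(=O)OC[CH:7]=[O:1]>>CO[C@H:9]1[CH:5]=[CH:2][CH2:8][O:1][C@@H:7]1COC(C)=O`. C9 carries the methoxy group and C7 carries the acetoxymethyl group. The new ring contains C9, C5, C2, C8, O1 and C7, six atoms in all, with O1 as its one ring oxygen. In the drawn structures, C7-O1, C9-C5 and C2-C8 each drop to a single bond, and C5-C2 rises to a double bond. As drawn, from left to right, this step is a hetero-Diels-Alder reaction of a diene with a heterodienophile. At the transition state the reacting atoms form a ring of six atoms, and its shape is exo, with the acetoxymethyl group as the reference group. How high does this saddle point stand? What number does its barrier take in each kind of energy? And from which starting point is that barrier counted?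

Here the level is ωB97M-V/def2-TZVP//B3LYP-D3(BJ)/def2-SVP in the gas phase, energies are told in electronic energy and a barrier is measured from the separated molecules, save where something else is named. The bare electronic energy is the natural place to begin, and for it the calculation finds a barrier that comes to 29.6 kcal/mol in electronic energy above the separated molecules at ωB97M-V/def2-TZVP//B3LYP-D3(BJ)/def2-SVP in the gas phase. The series continues with a barrier that comes to 31.7 kcal/mol in electronic energy with zero-point energy above the separated molecules at ωB97M-V/def2-TZVP//B3LYP-D3(BJ)/def2-SVP in the gas phase. Enthalpy is the next kind of energy, with a barrier that comes to 30.9 kcal/mol in enthalpy above the separated molecules at ωB97M-V/def2-TZVP//B3LYP-D3(BJ)/def2-SVP in the gas phase. Free energy then brings a barrier that comes to 44.6 kcal/mol in free energy (harmonic, 1 atm) above the separated molecules at ωB97M-V/def2-TZVP//B3LYP-D3(BJ)/def2-SVP in the gas phase. The treatment of low modes after Grimme gives each vibration an entropy between that of a harmonic oscillator and that of a free rotor, nearer the rotor the softer the vibration, while zero-point energy and enthalpy stay harmonic. This treatment gives a barrier that comes to 45.8 kcal/mol in free energy (low modes after Grimme, 1 atm) above the separated molecules at ωB97M-V/def2-TZVP//B3LYP-D3(BJ)/def2-SVP in the gas phase. Changing the standard state leads, for the harmonic treatment, to a barrier that comes to 42.7 kcal/mol in free energy (harmonic, 1 M) above the separated molecules at ωB97M-V/def2-TZVP//B3LYP-D3(BJ)/def2-SVP in the gas phase. With the low modes after Grimme, that standard state gives a barrier that comes to 43.9 kcal/mol in free energy (low modes after Grimme, 1 M) above the separated molecules at ωB97M-V/def2-TZVP//B3LYP-D3(BJ)/def2-SVP in the gas phase.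

From where is the barrier counted? At the reactant end of the path the two partners form a complex, and this minimum is a second zero. This zero gives a barrier that comes to 31.9 kcal/mol in electronic energy above the complex of the two partners at ωB97M-V/def2-TZVP//B3LYP-D3(BJ)/def2-SVP in the gas phase. Counted from the complex of the two partners the barrier in electronic energy at B3LYP-D3(BJ)/def2-SVP in the gas phase is 5.0 kcal/mol higher than counted from the separated molecules. Keep basis-set superposition in mind: with a double-zeta basis, partners that sit close use each other's basis functions, so the complex and the saddle point both come out a few kcal/mol too low relative to the separated molecules. The same zero, taken in free energy, gives a barrier that comes to 35.0 kcal/mol in free energy (low modes after Grimme, 1 atm) above the complex of the two partners at ωB97M-V/def2-TZVP//B3LYP-D3(BJ)/def2-SVP in the gas phase.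

The step closes with a reaction energy of -21.4 kcal/mol in electronic energy between the minima at the two ends of the path at ωB97M-V/def2-TZVP//B3LYP-D3(BJ)/def2-SVP in the gas phase. The path also carries a reaction energy of -17.1 kcal/mol in electronic energy between the minima at the two ends of the path at B3LYP-D3(BJ)/def2-SVP in the gas phase.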